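In the reaction `C[C:3]1(C)[N:9]=[N:4][C:8]2(CCCCC2)[S:1]1>>C[C:3](C)=[S+:1][C-:8]1CCCCC1.[N:9]#[N:4]`, two methyl groups sit on C3 of the reactant, and C8 is the spiro atom that joins a cyclohexane ring to the heterocycle. The step drawn here, read from left to right, is a loss of dinitrogen from a 2,5-dihydro-1,3,4-thiadiazole to a reactive thiocarbonyl ylide, which goes on to a thiirane in the Barton-Kellogg olefination. The reactant, `C[C:3]1(C)[N:9]=[N:4][C:8]2(CCCCC2)[S:1]1`, is a single neutral molecule whose heterocycle has five ring atoms: two carbons, two nitrogens and one sulfur. Within it, N9-N4 is drawn as a double bond, tied to the two ring carbons through the single bonds C3-N9 and N4-C8. S1 bridges C3 and C8 on the other side of the ring, through single bonds. Two bonds break, C3-N9 and N4-C8, which separates N9 and N4 from the heterocycle as one unit. That unit is the product `[N:9]#[N:4]`, dinitrogen, in which N9-N4 is drawn as a triple bond. The other product, `C[C:3](C)=[S+:1][C-:8]1CCCCC1`, is the thiocarbonyl ylide, in which the three atoms C3, S1 and C8 form a chain and no heterocycle remains. In this product, C3-S1 rises to a double bond. The drawing places a formal positive charge on S1 and a formal negative charge on C8, and the two charges cancel. No pair of atoms that is unbonded in the reactant is bonded on the product side. Both reaction energies are differences between the separate, relaxed molecules of the two sides, product side less reactant side; everything here is at B3LYP-D3(BJ)/def2-SVP in the gas phase, the geometries and harmonic frequencies too; in this class one molecule becomes two. This step's reaction energy: 20.8 kcal/mol in electronic energy, 15.9 kcal/mol with zero-point energy; the correction is -4.9 kcal/mol. Every vibration keeps some energy even at absolute zero, its zero-point energy; one molecule ends as two, so some vibrations have turned into free motion, and the product side holds less zero-point energy. Leaving the class aside and counting all 8,144 computed steps in which one molecule becomes two, none larger than 24 non-hydrogen atoms, -3.8 kcal/mol is the median correction, and from -5.0 kcal/mol to -2.4 kcal/mol lie four in five; a step of an unknown class can go by this: take 3.8 kcal/mol off its electronic reaction energy, give or take 1.4 kcal/mol. For the 31 steps counted in this class alone the correction has a median of -4.5 kcal/mol and spans -5.0 kcal/mol to -4.2 kcal/mol in four cases of five; the step told here stands inside that range. Knowing the class sharpens the estimate: take 4.5 kcal/mol off the electronic reaction energy of a further step to reach the one with zero-point energy, margin 0.5 kcal/mol (how far that range reaches from its median); the margins told here describe the correction's spread, not the reaction energy's accuracy. For this step the count of molecules alone leads to 17.0 kcal/mol, the calculation to 15.9 kcal/mol: a gap of 1.1 kcal/mol, inside the count's margin of 1.4 kcal/mol. By the class's rule the estimate is 20.8 kcal/mol less 4.5 kcal/mol, or 16.3 kcal/mol: a gap of 0.4 kcal/mol to the computed 15.9 kcal/mol, inside that rule's margin of 0.5 kcal/mol; here the class's rule comes nearer. On the same geometries the more reliable ωB97M-V/def2-TZVP gives this step an electronic reaction energy of +17.6 kcal/mol.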